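How high is the barrier of the step `[CH:8]#[N+:4][NH-:5].CC(=O)OC[C:6]1=[CH:1]CCCC1>>CC(=O)OC[C@@:6]12CCCC[C@@H:1]1[NH:5][N:4]=[CH:8]2`, and how far does that number differ from one level of theory to the next?

Two bonds have to be made, C8-C6 and N5-C1, and no bond has to break outright. C8-N4, drawn triple on the left, drops to a double bond, and C6-C1 drops to a single bond. On the left, C8 is a terminal carbon with one hydrogen, N4 carries a formal plus charge, and N5 carries a formal minus charge and one hydrogen. In the other molecule, C6 and C1 are the two carbons of the double bond in a six-membered ring, and C6 also bears the acetate ester through a methylene group. On the right, C6, C8, N4, N5 and C1 make a five-membered ring, fused to the six-membered ring across C6-C1. At the saddle point the reacting atoms form a ring of five atoms. The step drawn here, read from left to right, is a 1,3-dipolar cycloaddition of a nitrile imine to an alkene.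

The saddle point and the minima on both sides were optimised at B3LYP-D3(BJ)/def2-SVP in gas phase, and every other level is a single point on those structures. What barrier does each level give, and how far does each stand from the geometry's own level? Here the level is B3LYP-D3(BJ)/def2-SVP in the gas phase, energies are told in electronic energy and a barrier is measured from the separated molecules, save where something else is named. The calculation gives the step a barrier of 5.9 kcal/mol in electronic energy above the separated molecules at B3LYP-D3(BJ)/def2-SVP in the gas phase. The first single point yields a barrier of 13.8 kcal/mol in electronic energy above the separated molecules at B3LYP/def2-SVP//B3LYP-D3(BJ)/def2-SVP in the gas phase. Next comes a barrier of 8.9 kcal/mol in electronic energy above the separated molecules at B3LYP-D3(BJ)/def2-TZVP//B3LYP-D3(BJ)/def2-SVP in the gas phase. Another single point yields a barrier of 8.0 kcal/mol in electronic energy above the separated molecules at M06-2X/6-31G(d)//B3LYP-D3(BJ)/def2-SVP in the gas phase. Then comes a barrier of 9.1 kcal/mol in electronic energy above the separated molecules at M06-2X/6-311+G(d,p)//B3LYP-D3(BJ)/def2-SVP in the gas phase. The last single point yields a barrier of 12.1 kcal/mol in electronic energy above the separated molecules at ωB97X-D/def2-TZVP//B3LYP-D3(BJ)/def2-SVP in the gas phase.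

Now the whole step, from the two reactants to the fused product. It starts with a reaction energy that comes to -61.9 kcal/mol in electronic energy between the separate, relaxed molecules of the two sides at B3LYP-D3(BJ)/def2-SVP in the gas phase. Next comes a reaction energy that comes to -53.6 kcal/mol in electronic energy between the separate, relaxed molecules of the two sides at B3LYP/def2-SVP//B3LYP-D3(BJ)/def2-SVP in the gas phase. The list goes on with a reaction energy that comes to -54.8 kcal/mol in electronic energy between the separate, relaxed molecules of the two sides at B3LYP-D3(BJ)/def2-TZVP//B3LYP-D3(BJ)/def2-SVP in the gas phase. Then stands a reaction energy that comes to -71.1 kcal/mol in electronic energy between the separate, relaxed molecules of the two sides at M06-2X/6-31G(d)//B3LYP-D3(BJ)/def2-SVP in the gas phase. After it comes a reaction energy that comes to -67.3 kcal/mol in electronic energy between the separate, relaxed molecules of the two sides at M06-2X/6-311+G(d,p)//B3LYP-D3(BJ)/def2-SVP in the gas phase. The reaction energies close with a reaction energy that comes to -64.4 kcal/mol in electronic energy between the separate, relaxed molecules of the two sides at ωB97X-D/def2-TZVP//B3LYP-D3(BJ)/def2-SVP in the gas phase.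

What separates each barrier from that of the geometry's own level? Take the levels in the same order. For the dispersion term, at B3LYP-D3(BJ)/def2-SVP, in electronic energy, the D3(BJ) dispersion term lowers the barrier, counted from the separated molecules, by 7.9 kcal/mol. For the next level, from B3LYP-D3(BJ)/def2-SVP to B3LYP-D3(BJ)/def2-TZVP//B3LYP-D3(BJ)/def2-SVP the barrier, counted from the separated molecules, rises by 3.0 kcal/mol; both barriers are in electronic energy in the gas phase. Turning to the following level, from B3LYP-D3(BJ)/def2-SVP to M06-2X/6-31G(d)//B3LYP-D3(BJ)/def2-SVP the barrier, counted from the separated molecules, rises by 2.1 kcal/mol; both barriers are in electronic energy in the gas phase. One level on, from B3LYP-D3(BJ)/def2-SVP to M06-2X/6-311+G(d,p)//B3LYP-D3(BJ)/def2-SVP the barrier, counted from the separated molecules, rises by 3.2 kcal/mol; both barriers are in electronic energy in the gas phase. And at the end of the line, from B3LYP-D3(BJ)/def2-SVP to ωB97X-D/def2-TZVP//B3LYP-D3(BJ)/def2-SVP the barrier, counted from the separated molecules, rises by 6.2 kcal/mol; both barriers are in electronic energy in the gas phase.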